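`C1C[N+:4]([O-:5])=[CH:9]C1.CCC[C:3]#[C:1]C`

Five atoms, C9, N4, O5, C1 and C3, form the ring in which the bonds change in `C1C[N+:4]([O-:5])=[CH:9]C1.CCC[C:3]#[C:1]C>>CCC[C:3]1=[C:1](C)[O:5][N:4]2CCC[C@H:9]21`. The step drawn here, read from left to right, is a 1,3-dipolar cycloaddition of a nitrone to an alkyne.

On the left stand two molecules. In `C1C[N+:4]([O-:5])=[CH:9]C1`, N4 carries the formal positive charge and O5 the formal negative charge, and N4 is joined to C9 by a double bond inside a five-membered ring. C9 bears one hydrogen, and O5 has N4 as its only neighbour. In `CCC[C:3]#[C:1]C`, C3 and C1 share a triple bond; C3 bears a propyl group, C1 a methyl group, and neither bears a hydrogen.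

On the right stands `CCC[C:3]1=[C:1](C)[O:5][N:4]2CCC[C@H:9]21`. Two bonds form, C9-C3 and O5-C1. C9-N4 drops to a single bond. C3-C1 is drawn triple on the left and double on the right. O5-N4 is drawn single on both sides. A second five-membered ring now holds C3, C1, O5, N4 and C9, and it shares N4 and C9 with the old ring.

Two things need saying for the path. The setting, unless another is named: electronic energy, B3LYP-D3(BJ)/def2-SVP, the gas phase, with a barrier measured from the complex of the two partners. Bond orders are Wiberg bond orders in the IAO basis.

Where on the path does the transition state lie? The transition state comes at 43% of the stretch of the path in which the bonds change. The atoms to look at there are C9 and C3, and O5 and C1: once 43% of the stretch of the path in which the bonds change lies behind, the electronic energy at B3LYP-D3(BJ)/def2-SVP in the gas phase has come to 17.9 kcal/mol above the complex of the two partners; C9-C3 measures 2.18 Å (bond order 0.35), O5-C1 measures 2.12 Å (0.30).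

How high does the path climb to that saddle point? The climb comes out as a barrier of 17.9 kcal/mol at B3LYP-D3(BJ)/def2-SVP in the gas phase, in electronic energy, above the complex of the two partners. Beside it stands a barrier of 20.5 kcal/mol at ωB97M-V/def2-TZVP//B3LYP-D3(BJ)/def2-SVP in the gas phase, in electronic energy, above the complex of the two partners.

How far have the two forming bonds come at the transition state? Early or late is judged here by the bond orders: on average the two forming bonds have come 32% of their way at the transition state (early under 40%, late over 60%), which makes it early; the place on the way, in per cent of the stretch, is a second measure. Along the path the bonds change in one stage.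

What do C9-C3 and O5-C1 look like beyond the transition state, on the stretch towards the new ring? Once 75% of the stretch of the path in which the bonds change lies behind, the electronic energy at B3LYP-D3(BJ)/def2-SVP in the gas phase has come to 1.5 kcal/mol below the complex of the two partners; C9-C3 measures 1.77 Å (bond order 0.81), O5-C1 measures 1.74 Å (0.73). The point at 75% of that stretch is not the path's end: its energy stands 36.3 kcal/mol above the minimum at the product end of the path. The step as drawn comes with a -37.8 kcal/mol reaction energy at B3LYP-D3(BJ)/def2-SVP in the gas phase, in electronic energy, between the minima at the two ends of the path.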